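I start at the reactant end of the path, where every bond is still as drawn on the left of this scheme: `[CH:6]#[N+:3][CH2-:7].CC(C)(C)[CH:5]=[C:1](C)C>>CC(C)(C)[C@H:5]1[CH2:7][N:3]=[CH:6][C:1]1(C)C`. One molecule is `[CH:6]#[N+:3][CH2-:7]`, a chain of three heavy atoms. C6 carries one hydrogen and is triple-bonded to N3, N3 carries the formal plus charge, and C7 is a methylene end with the formal minus charge. The other molecule is `CC(C)(C)[CH:5]=[C:1](C)C`, and its one double bond is C1-C5. C5 bears one hydrogen and a tert-butyl group, and C1 bears two methyl groups.

Reading across the arrow, two new bonds have to appear: C6-C1 forms at one end of the chain and C7-C5 forms at the other. C1-C5 drops to a single bond, and N3-C6 drops from a triple to a double bond. The product is `CC(C)(C)[C@H:5]1[CH2:7][N:3]=[CH:6][C:1]1(C)C`, and it holds a five-membered ring. Walking round that ring, N3 is joined to C6, C6 to C1, C1 to C5, C5 to C7, and C7 back to N3. The one ring double bond is at the nitrogen. So the tert-butyl group and the two methyl groups end up on neighbouring ring carbons. C6 and C7 carry hydrogen alone, and every carbon group on the ring comes from the second molecule. C5 is drawn as a stereocentre in the product. As drawn, from left to right, this step is a 1,3-dipolar cycloaddition of a nitrile ylide to an alkene.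

As a chemist I can read all of that from the drawing; the heights and the distances have to come from the calculation. The setting, unless another is named: electronic energy, B3LYP-D3(BJ)/def2-SVP, the gas phase, with a barrier measured from the complex of the two partners. By bond order is meant the Wiberg bond order in the IAO basis, by charge the IAO charge.

Look at C6 and C1 and at C7 and C5: at 4% of the stretch of the path in which the bonds change, the electronic energy at B3LYP-D3(BJ)/def2-SVP in the gas phase is 8.9 kcal/mol above the complex of the two partners, with C6-C1 at 2.66 Å (bond order 0.06), C7-C5 at 2.78 Å (0.06).

Where does the transition state lie? 32% of the stretch of the path in which the bonds change lies before the transition state.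

How high is it? The climb comes out as a barrier of 14.1 kcal/mol above the complex of the two partners, in electronic energy at B3LYP-D3(BJ)/def2-SVP in the gas phase. Beside it stands a barrier of 15.8 kcal/mol above the complex of the two partners, in electronic energy at ωB97M-V/def2-TZVP//B3LYP-D3(BJ)/def2-SVP in the gas phase.

How far have the two forming bonds come at that point? The two forming bonds have made 26% of their change in bond order at the transition state, on average: by that measure (under 40% early, over 60% late) it is early; where it lies on the way, in per cent of the stretch, is another measure. Along the path the bonds change in one stage.

Now look again at C6-C1 and C7-C5: at 74% of the stretch of the path in which the bonds change, the electronic energy at B3LYP-D3(BJ)/def2-SVP in the gas phase is 14.8 kcal/mol below the complex of the two partners, with C6-C1 at 1.86 Å (bond order 0.79), C7-C5 at 2.10 Å (0.78). The path goes on beyond the point at 74% of that stretch: the energy there is still 44.7 kcal/mol above the minimum at the product end of the path. Overall the calculation gives a -59.5 kcal/mol reaction energy between the minima at the two ends of the path, in electronic energy at B3LYP-D3(BJ)/def2-SVP in the gas phase. On the same geometries the more reliable ωB97M-V/def2-TZVP gives this step a reaction energy of -68.0 kcal/mol.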